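What is the barrier of the step `C[N-:2][N+:7]#[C:4]C(F)(F)F.CO[C@@H](C)[CH:9]=[O:6]>>CO[C@@H](C)[C@H:9]1[N:2](C)[N:7]=[C:4](C(F)(F)F)[O:6]1` at each of four levels of theory, and by how much does each single-point level differ from the level at which the structures were optimised?

Two bonds have to be made, C4-O6 and N2-C9, and no drawn connection between two atoms has to be cut. C4-O6 forms between the carbon that carries the trifluoromethyl group and the carbonyl oxygen of the aldehyde. N2-C9 forms between the negatively charged nitrogen, which carries a methyl group, and the carbonyl carbon, which stands next to the carbon bearing the methoxy group. Of the multiple bonds as drawn, C4-N7 drops from a triple to a double bond and O6-C9 drops to a single bond. Walking round the product, one passes C9, N2, N7, C4 and O6 and returns to C9, so a ring of five atoms closes. The step drawn here, read from left to right, is a 1,3-dipolar cycloaddition of a nitrile imine to a carbonyl group.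

The saddle point of this step and the minima on both sides were optimised at B3LYP-D3(BJ)/def2-SVP, and at the saddle point the reacting atoms form a ring of five atoms. How high does the saddle point stand at that level? What is the reaction energy there? What do the other levels give on those structures, and how large is each shift? Unless something else is named, an energy here is an electronic energy at B3LYP-D3(BJ)/def2-SVP in the gas phase, and a barrier is counted from the separated molecules. For the level of the optimisation, the calculation yields a 3.5 kcal/mol barrier in electronic energy above the separated molecules at B3LYP-D3(BJ)/def2-SVP in the gas phase. Between the two sides of the step it yields a reaction energy of -56.4 kcal/mol in electronic energy between the separate, relaxed molecules of the two sides at B3LYP-D3(BJ)/def2-SVP in the gas phase.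

Now the single points, and M06-2X/6-311+G(d,p) comes in their first place. This single point assigns the step an 8.2 kcal/mol barrier in electronic energy above the separated molecules at M06-2X/6-311+G(d,p)//B3LYP-D3(BJ)/def2-SVP in the gas phase. For the two sides of the step it returns a reaction energy of -61.3 kcal/mol in electronic energy between the separate, relaxed molecules of the two sides at M06-2X/6-311+G(d,p)//B3LYP-D3(BJ)/def2-SVP in the gas phase. Set against B3LYP-D3(BJ)/def2-SVP, M06-2X/6-311+G(d,p)//B3LYP-D3(BJ)/def2-SVP raises the barrier, counted from the separated molecules, by 4.7 kcal/mol, both in electronic energy in the gas phase.

What does ωB97M-V/def2-TZVP give for the step? The calculation assigns it a 7.6 kcal/mol barrier in electronic energy above the separated molecules at ωB97M-V/def2-TZVP//B3LYP-D3(BJ)/def2-SVP in the gas phase. The two sides of the step stand at a reaction energy of -61.3 kcal/mol in electronic energy between the separate, relaxed molecules of the two sides at ωB97M-V/def2-TZVP//B3LYP-D3(BJ)/def2-SVP in the gas phase. Set against B3LYP-D3(BJ)/def2-SVP, ωB97M-V/def2-TZVP//B3LYP-D3(BJ)/def2-SVP raises the barrier, counted from the separated molecules, by 4.1 kcal/mol, both in electronic energy in the gas phase.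

One single point remains. It assigns the step a 10.3 kcal/mol barrier in electronic energy above the separated molecules at ωB97X-D/def2-TZVP//B3LYP-D3(BJ)/def2-SVP in the gas phase. For the two sides it returns a reaction energy of -57.2 kcal/mol in electronic energy between the separate, relaxed molecules of the two sides at ωB97X-D/def2-TZVP//B3LYP-D3(BJ)/def2-SVP in the gas phase. Set against B3LYP-D3(BJ)/def2-SVP, ωB97X-D/def2-TZVP//B3LYP-D3(BJ)/def2-SVP raises the barrier, counted from the separated molecules, by 6.8 kcal/mol, both in electronic energy in the gas phase.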